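What could the forecaster see, and what not? It saw the drawn reaction `C[C:6]1=[CH:1][C:4](=[O:8])[N:5](C)C1O>>C[C:6]1([CH:1]=[C:4]=[O:8])C(O)[N:5]1C`, the list of bonds that change, and the kind of answer wanted. It saw no length, no energy and no bond order from any calculation.

What do the structures alone say? The reactant `C[C:6]1=[CH:1][C:4](=[O:8])[N:5](C)C1O` is a ring of five atoms in which N5 is bonded to the carbonyl carbon C4. C6 carries a methyl group and is drawn with a double bond to C1. In the product `C[N:5]1C(O)[C:6]1(C)[CH:1]=[C:4]=[O:8]` the nitrogen has moved. N5-C4 breaks and N5-C6 forms. C6-C1 drops to a single bond and C4-C1 rises to a double bond, so that C1, C4 and O8 hang from C6 as a cumulated chain outside a small nitrogen ring. The reacting atoms N5, C4, C1 and C6 form a ring of four atoms at the transition state.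

How high did the forecaster think the climb would be? The forecaster reasoned that nitrogen shifts across the three-carbon unit in a way that is thermally forbidden as a simple suprafacial process. It reasoned that the saddle point should therefore be a distorted arrangement with nitrogen bridging C4 and C6. The forecaster argued that the amide delocalization would be given up, that a small ring would be built, and that a ketene would replace a conjugated carbonyl. From this a costly product and a high barrier were expected.

Where on the path did it place the saddle point? The forecaster reasoned that a step with so costly a product should have a transition state looking like that product. It expected the old bond from nitrogen to C4 to be mostly gone there. It expected the new bond from nitrogen to C6 to be stretched only moderately beyond a normal single bond.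

What does the geometry look like in the calculation? The saddle point shows lengths of 1.78 Å for N5-C6 and 1.60 Å for N5-C4 at the transition state. For reference, the ends of the path have N5-C4 measuring 1.39 Å at the reactant end of the path and N5-C6 measuring 1.47 Å at the product end of the path. The motion across the saddle point has a single imaginary frequency of 497i cm-1.

How far have the bonds changed? Here charges are IAO charges and bond orders are Wiberg bond orders in the IAO basis, at B3LYP-D3(BJ)/def2-SVP. By that count, N5-C6 stands at 58% of its change in bond order at the transition state, and N5-C4 stands at 36% of its change in bond order. On average the two forming and breaking bonds stand at 47% of their change in bond order. Along the path the bonds change in one stage.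

What are the energies? A convention comes in at this point: energies are given in electronic energy at ωB97M-V/def2-TZVP//B3LYP-D3(BJ)/def2-SVP in the gas phase, unless something else is named, and a barrier is counted from the minimum at the reactant end of the path. The calculation gives a barrier of 74.9 kcal/mol in electronic energy above the minimum at the reactant end of the path at ωB97M-V/def2-TZVP//B3LYP-D3(BJ)/def2-SVP in the gas phase. For the step as a whole it gives a reaction energy of 50.5 kcal/mol in electronic energy between the minima at the two ends of the path at ωB97M-V/def2-TZVP//B3LYP-D3(BJ)/def2-SVP in the gas phase.

What became of each item? On the forming bond: the blind forecast of 1.80 Å for N5-C6 at the transition state came out 0.02 Å too long, which counts as a hit. On the breaking bond: the forecast of 2.10 Å for N5-C4 came out 0.50 Å too long. On the place of the saddle point: the blind forecast that the transition state would be late does not hold: the saddle point is central. On the barrier: the blind forecast of 58.0 kcal/mol for the barrier in electronic energy above the minimum at the reactant end of the path at ωB97M-V/def2-TZVP//B3LYP-D3(BJ)/def2-SVP in the gas phase came out 16.9 kcal/mol too low.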